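`C[C:4](=[CH2:1])/[CH:2]=[CH:3]/COC/[CH:5]=[CH:7]/Cl`

Notes to self: read the drawing first. C4 carries a methyl group and sits between C1, a methylene end, and C2. C3 carries the tether, which runs through a methylene, the ether oxygen and a second methylene to C5. C7 carries the chlorine. The step as drawn: `C[C:4](=[CH2:1])/[CH:2]=[CH:3]/COC/[CH:5]=[CH:7]/Cl>>C[C:4]1=[CH:2][C@H:3]2COC[C@@H:5]2[C@@H:7](Cl)[CH2:1]1`. The step drawn here, read from left to right, is an intramolecular Diels-Alder reaction.

Two new bonds are drawn: C1-C7 and C3-C5. C4-C2 rises to a double bond. C1-C4 drops to a single bond, C2-C3 drops to a single bond, and C7-C5 drops to a single bond. The product as drawn has a six-membered ring fused to a five-membered ring that holds the oxygen. The transition state on this path has a trans ring fusion.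

Now the blind reasoning from the structures. The forecaster reasoned that the path would run in one stage through a single transition state. The forecaster reasoned that the short tether would pull C3 and C5 into proximity and that C3-C5 should change before C1-C7. The forecaster judged that the chlorine would give mild activation and the methyl group a small push; it reasoned that the short tether would burden the trans arrangement. The forecaster inferred a barrier estimate from these three influences. The forecaster expected a central transition state with both bonds partly formed.

On to the path. Energies are given in electronic energy at B3LYP-D3(BJ)/def2-SVP in the gas phase and a barrier is counted from the minimum at the reactant end of the path, unless something else is named. Bond orders are Wiberg bond orders in the IAO basis.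

Where does the transition state lie? The transition state is reached at 45% of the stretch of the path in which the bonds change. For C1-C7 and C3-C5, 45% of the way along the stretch of the path in which the bonds change, the electronic energy at B3LYP-D3(BJ)/def2-SVP in the gas phase lies 22.7 kcal/mol above the minimum at the reactant end of the path; C1-C7 measures 2.33 Å (bond order 0.33), C3-C5 measures 2.18 Å (0.34). C3-C5 and C1-C7 are about equally far along at the transition state. Regarding the position of the saddle point, the blind forecast that the transition state would be central does not hold: early or late is judged here by the bond orders: on average the two forming bonds have come 34% of their way at the transition state (early under 40%, late over 60%), which makes it early; the place on the way, in per cent of the stretch, is a second measure.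

How high is the climb? The calculation gives a 28.6 kcal/mol barrier at ωB97M-V/def2-TZVP//B3LYP-D3(BJ)/def2-SVP in the gas phase, in electronic energy, above the minimum at the reactant end of the path. Next comes a 22.7 kcal/mol barrier at B3LYP-D3(BJ)/def2-SVP in the gas phase, in electronic energy, above the minimum at the reactant end of the path. The blind forecast of 27.0 kcal/mol for the barrier in electronic energy above the minimum at the reactant end of the path at B3LYP-D3(BJ)/def2-SVP in the gas phase turned out 4.3 kcal/mol too high.

Which of C3-C5 and C1-C7 moves first? C3-C5 has made half of its change by 54% of the stretch of the path in which the bonds change, and C1-C7 has made half of its change by 55% of that stretch. Concerning the sequence, the blind forecast that C3-C5 would change before C1-C7 along the path stays open: the calculation does not settle it. For the overall course, the forecast that the path would run in one stage holds: along the path the bonds change in one stage.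

Next stop, C1-C7 and C3-C5 again: 73% of the way along the stretch of the path in which the bonds change, the electronic energy at B3LYP-D3(BJ)/def2-SVP in the gas phase lies 7.2 kcal/mol above the minimum at the reactant end of the path; C1-C7 measures 1.99 Å (bond order 0.76), C3-C5 measures 1.89 Å (0.74). At 73% of that stretch the path is not yet at its end: the energy there lies 46.0 kcal/mol above the minimum at the product end of the path. The whole step carries a -38.8 kcal/mol reaction energy at B3LYP-D3(BJ)/def2-SVP in the gas phase, in electronic energy, between the minima at the two ends of the path.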